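`O=[S@@:5]1[O:8][CH2:7][CH:9]=[CH:2][C@H:3]1c1ccncc1>>O=[S:5]=[O:8].c1cc(/[CH:3]=[CH:2]/[CH:9]=[CH2:7])ccn1`

`COC[C@@H:3]1[CH:2]=[CH:9][CH2:7][O:8][S@:5]1=O>>COC/[CH:3]=[CH:2]/[CH:9]=[CH2:7].O=[S:5]=[O:8]`

Taken from left to right as drawn, the one reaction is a retro-hetero-Diels-Alder loss of sulfur dioxide from a sultine to a diene and so is the other.

The 4-pyridyl member and the methoxymethyl member differ in one group: on C3 the 4-pyridyl member carries a 4-pyridyl ring, the methoxymethyl member a methoxymethyl group. On the left-hand side of each reaction stands one molecule, a six-membered ring of S5, O8, C7, C9, C2 and C3. On the right-hand side stand two molecules: sulfur dioxide, which holds S5 and O8, and an open-chain diene, C3-C2-C9-C7. In both reactions two bonds of the ring are gone: C3-S5 breaks and C7-O8 breaks. The bonds new to the right-hand side are double bonds between atoms joined already on the left: C3-C2 rises to a double bond, C9-C7 rises to a double bond and O8-S5 rises to a double bond, while C2-C9 drops to a single bond. The varied group sits directly on C3, an atom whose bonds change, on both sides of the reaction: on the left-hand side C3 is the ring carbon bonded to S5, on the right-hand side it is one end of the diene, with C7 as the methylene end. The ring nitrogen of the one group and the ether oxygen of the other stand further off from C3.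

Right-hand side less left-hand side, taken between the separate, relaxed molecules of the two sides: that is either member's reaction energy; neither the kind of energy nor the level changes: each number is an electronic reaction energy at B3LYP-D3(BJ)/def2-SVP; the same structures, those optimised in the gas phase, are used in both media; lower means further towards the negative; at 1.0 kcal/mol or less apart, two reaction energies are too close to call. For the reaction energy in the gas phase the calculation returns 11.1 kcal/mol for the 4-pyridyl member and 15.2 kcal/mol for the methoxymethyl member; the two differ by 4.1 kcal/mol, with the 4-pyridyl member the lower. The 4-pyridyl member has a reaction energy of 11.0 kcal/mol in a conductor-like polarizable continuum model of toluene, the methoxymethyl member one of 15.3 kcal/mol, so that the 4-pyridyl member lies 4.3 kcal/mol lower. On paper, the methoxymethyl member's reaction forwards and the 4-pyridyl member's backwards add up to an exchange, whose energy is the methoxymethyl member's reaction energy less the 4-pyridyl member's. On going from the gas phase to the conductor-like model of toluene the reaction energy of the 4-pyridyl member shifts by -0.1 kcal/mol, the one of the methoxymethyl member by +0.1 kcal/mol; the difference was +4.1 kcal/mol and becomes +4.3 kcal/mol: a change of 0.2 kcal/mol. For 240 pairs from 221 reactions of the class, the median sizes are 0.3 kcal/mol for the shift of a reaction energy and 0.2 kcal/mol for the change of a difference; in eight pairs out of ten the change stays at 0.4 kcal/mol or less; 132 pairs can be ranked in the gas phase, and in the conductor-like model of toluene the ranking is unchanged in 125, reversed in none and lost, as too close, in 7; this pair was itself counted. On a further pair from this class, take the difference as it stands in the gas phase and use that value in the conductor-like model of toluene: eight pairs out of ten stay within 0.4 kcal/mol; the lower member stays the lower in 125 of 132 pairs that can be ranked; the 0.2 kcal/mol of a difference compares with 0.3 kcal/mol for a reaction energy on its own: larger, though not double; the accuracy of the continuum model is not what these counts test. Held against that rule, this pair's difference changes by 0.2 kcal/mol, within the rule's 0.4 kcal/mol; in the gas phase as in the conductor-like model of toluene, the lower reaction energy belongs to the 4-pyridyl member.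

How often such an estimate holds was counted on some computed cases of the class; for further cases it may hold less often.

The def2-SVP basis is too small for the bonds of oxidised sulfur. On the same geometries the more reliable ωB97M-V/def2-TZVP gives gas-phase reaction energies of +5.9 kcal/mol for the 4-pyridyl member and +8.7 kcal/mol for the methoxymethyl member.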